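In `CCC[C:4](CCC)=[O+:5][O-:8].C[OH:9]>>CCC[C:4](CCC)([O:5][OH:8])[O:9]C` the bonds to make are C4-O9 and O8-H9, and the bond to break is O9-H9. The step drawn here, read from left to right, is an addition of the O-H bond of a single water or alcohol molecule across a carbonyl oxide, computed in the gas phase. Two molecules stand on the left. The carbonyl oxide `CCC[C:4](CCC)=[O+:5][O-:8]` has C4 double-bonded to O5, and O5 carries the formal plus charge. O8 is the terminal oxygen on O5 and carries the formal minus charge. C4 also bears two identical straight propyl chains, which gives it three bonded neighbours on this side. The partner `C[OH:9]` is methanol, with a methyl group and H9 on O9. One molecule stands on the right: `CCC[C:4](CCC)([O:9]C)[O:5][OH:8]`, a hydroperoxide with no formal charges anywhere. O9 arrives at C4 with its methyl group, as a methoxy group, and C4 now has four bonded neighbours. H9 ends up on the terminal oxygen O8, and O5 and O8 make up the hydroperoxy group on C4. C4-O5 drops to a single bond. The two chains on C4 are alike, so C4 in the product is no stereocentre. Of the two oxygens of the carbonyl oxide, O5 keeps its bond to carbon and O8 takes the hydrogen. Throughout this class two molecules become one; each reaction energy is the difference between the separate, relaxed molecules of the two sides: what the product side has, less what the reactant side has; a single level serves throughout, B3LYP-D3(BJ)/def2-SVP in the gas phase, for geometries and harmonic frequencies too. This step has an electronic reaction energy of -43.3 kcal/mol; with zero-point energy it stands at -39.8 kcal/mol: a correction of +3.5 kcal/mol. Every vibration keeps some energy even at absolute zero, its zero-point energy; where two molecules join, part of their translation and rotation turns into new vibrations, which add to the product side's zero-point energy. Over all 22,029 computed steps in which two molecules become one, whatever their class, none larger than 28 non-hydrogen atoms, the middle one of the corrections is +4.5 kcal/mol; four in five stay between +3.4 kcal/mol and +5.6 kcal/mol; so a step of no known class is estimated by its electronic reaction energy plus 4.5 kcal/mol, with 1.1 kcal/mol as the margin. That margin comes from the classes counted, most of them cycloadditions, and holds less often outside them. The 95 steps counted for this class have their median correction at +3.7 kcal/mol, and four in five of the corrections lie between +2.9 kcal/mol and +4.9 kcal/mol; this step lies inside that range. For a further step of the class: add 3.7 kcal/mol to its electronic reaction energy to obtain the one with zero-point energy; margin 1.2 kcal/mol, that range's farthest reach from its median; the two margins come from how far the corrections scatter; the error of the level itself is in neither. Worked on this step, the rule by the count of molecules gives -38.8 kcal/mol; computed: -39.8 kcal/mol; 1.0 kcal/mol apart, inside the count's margin of 1.1 kcal/mol. Worked with the class's median, -43.3 kcal/mol plus 3.7 kcal/mol comes to -39.6 kcal/mol, 0.2 kcal/mol from the computed -39.8 kcal/mol, inside the class's margin of 1.2 kcal/mol; on this step the class's rule is the closer of the two.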